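The structures as drawn: `[CH2:6]1[C@H]([C@@H]1c1ccccc1)C1NCCN=1.O=C1c2c(cccc2)C([N:5]1[O:4])=O>>[C@H]1([CH:6][C@H]1C1NCCN=1)c1ccccc1.C1(=O)[N:5](C(c2c1cccc2)=O)[OH:4]`. The substrate is a cyclopropane. One ring carbon carries a phenyl group, and its neighbour carries a five-membered ring with two nitrogen atoms. C6 is the third ring carbon and bears neither group; H6 sits on it. In the phthalimide oxyl, O4 sits on N5, and N5 stands between two carbonyl groups.

Which bonds change? H6-O4 forms and C6-H6 breaks. The reaction is a hydrogen atom transfer to the phthalimide N-oxyl radical.

How costly should that be? The forecaster saw the drawings, the changing bonds, the method and the questions, and no number. The forecaster reasoned that cyclopropane carbon-hydrogen bonds should be unusually strong, because the ring carbons direct high s character into them. It expected a poorly stabilised, pyramidal radical at C6, with only weak help from the groups on the neighbouring carbons. The forecaster thought that the oxygen-hydrogen bond gained in the product should be comparatively weak. The barrier was expected to exceed the energy cost of the step, and the transfer itself should add an intrinsic cost. It expected the partners to lose some of their binding at the transition state, and that loss should raise the barrier.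

What shape should the transition state have? The forecaster reasoned that a costly transfer should give a late, product-like transition state. It expected H6 to stand closer to O4 than to C6, with C6-H6 stretched and H6-O4 fairly short.

How long are these bonds in the calculation? The reactant has C6-H6 at 1.08 Å at the reactant end. The saddle point shows H6-O4 measuring 1.15 Å and C6-H6 at 1.36 Å. The optimised product has an H6-O4 separation of 0.97 Å at the product end of the path. The blind forecast of 1.17 Å for H6-O4 at the saddle is 0.02 Å longer than the calculated value. On the carbon side, the guess of 1.36 Å for C6-H6 is exactly the calculated value. On the oxyl side, the optimised structures have an N5-O4 separation of 1.25 Å in the path's first minimum, N5-O4 measuring 1.34 Å at the saddle and N5-O4 measuring 1.36 Å in the path's last minimum.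

How high does the barrier lie? Gas-phase electronic energy is meant, counted from the complex of both partners. Behind both energies and geometries stands a neural network potential named OrbMol v2. The potential aims to copy ωB97M-V with def2-TZVPD. Each electronic energy holds a correction from a small network taught on similar steps at the potential's target DFT level. Here the computation shows a 33.6 kcal/mol barrier. The blind guess of 27.0 kcal/mol for the barrier lies 6.6 kcal/mol under the calculated value. The start is one located arrangement of the partners, in one conformer, which need not be the lowest.

And the products? This step carries a reaction energy of 27.7 kcal/mol, from start to end of the path, with the products together as one complex. Electronic energies contain no zero-point energy, and a hydrogen moves in this step.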